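The forecaster saw only the drawn structures, the list of changing bonds, the level and the medium; no number of the calculation was in view. The reactant `C[C:7]1(C)[C:2](=O)[N:1]1[C:5](N)=O` holds a three-membered ring of N1, C2 and C7. C2 bears the ring carbonyl oxygen, C7 bears two methyl groups, and N1 carries the carbamoyl carbon C5 outside the ring. In the product `C[C:7](C)([C:5](N)=O)[N:1]=[C:2]=O` the ring is gone. Between the two drawings C7-C2 breaks, N1-C5 breaks and C7-C5 forms, and the carbamoyl group stands on carbon beside an isocyanate group built from N1, C2 and oxygen. The reacting atoms N1, C2, C7 and C5 form a ring of four atoms at the saddle point.

The forecaster reasoned that loosening the ring bond of a small ring should release energy early. It reasoned that the two methyl groups on C7 would stabilise any positive charge arising there, while the departing nitrogen fragment was expected to take up electron density. To the forecaster, C5 was an electrophilic carbon that should accept the migrating carbon readily. Against this, the forecaster argued that a ring carbon would have to attack a carbonyl carbon with the ring only partly opened, and that two bonds would have to break for one to form. From this balance the forecaster concluded that the climb should be neither easy nor prohibitive. The forecaster pictured a balanced transition state, which it guessed to be central. It expected the ring bond to be stretched beyond a normal single bond without being gone, and it expected the new carbon-carbon bond to be somewhat longer than that.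

The geometry comes next. The saddle point of the calculation shows lengths of 1.85 Å for C7-C5 and 1.54 Å for C7-C2 and 1.79 Å for N1-C5 at the transition state. For what follows, bond orders are Wiberg bond orders in the IAO basis and charges are IAO charges, at B3LYP-D3(BJ)/def2-SVP on the data set's geometries. On how far each bond has changed: C7-C5 stands at 51% of its change in bond order at the transition state, and N1-C5 stands at 55% of its change in bond order. For the ring bond, C7-C2 stands at 22% of its change in bond order. Averaged, the three forming and breaking bonds have made 43% of their change in bond order on average. The bond inside the nascent isocyanate group shows an N1-C2 bond order of 1.40.

The question of height remains. For the energies, the level is B3LYP-D3/TZVP in the gas phase and the energies are given in electronic energy, unless something else is named; a barrier is counted from the reactant as the data set optimised it on its own. The saddle point and the energies, at B3LYP-D3/TZVP, come from the RGD1 data set, which assigned the saddle point to this reaction with a trained classifier and reports no path followed from it at a DFT level; ours, on the data set's geometries, are the bond orders and charges, at B3LYP-D3(BJ)/def2-SVP. The calculation gives a 61.6 kcal/mol barrier in electronic energy at B3LYP-D3/TZVP in the gas phase (above the reactant as the data set optimised it on its own). The balance of the two sides is a reaction energy of -31.1 kcal/mol in electronic energy at B3LYP-D3/TZVP in the gas phase (between the molecules of the two sides, each as the data set optimised it on its own). The back reaction meets a 92.7 kcal/mol reverse barrier in electronic energy at B3LYP-D3/TZVP in the gas phase (above the product as the data set optimised it on its own).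

Now the verdicts, item by item. On the height of the climb: the blind forecast of 27.0 kcal/mol for the barrier in electronic energy at B3LYP-D3/TZVP in the gas phase (above the reactant as the data set optimised it on its own) was 34.6 kcal/mol too low. On the new bond: the blind forecast of 2.20 Å for C7-C5 at the transition state was 0.35 Å too long. On the ring bond: the forecast of 2.05 Å for C7-C2 was 0.51 Å too long. On the position of the saddle point: the blind forecast that the transition state would be central holds: the saddle point is central.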